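The step on my desk is `O=C([C@H]1Cc2c(c(Cl)c(c([C@H]3NO[c:1]4c3cc[cH:8][cH:7]4)c2)Cl)O1)O.[CH3:3]>>O1c2c(C[C@@H]1C(O)=O)cc([C@@H]1C3=[C:1](ON1)[C@H:7]([CH:8]C=C3)[CH3:3])c(Cl)c2Cl`. The forecaster thought at once of the price: the ring would give up its benzene character to pay for a new carbon-carbon bond. The change drawn is an attack of a small carbon radical on a carbon of a six-membered aromatic ring. In the drawing the substrate's C7 carries one hydrogen and sits between C8 and C1, and C1 carries the ring oxygen. The two chlorine atoms and the acid group stay untouched on both sides of the arrow.

The forecaster reasoned that an open ring carbon and a small radical should meet with little hindrance. It reasoned that the unpaired electron would spread over C8, C1 and the ring carbon opposite C7. The forecaster argued that the oxygen lone pair should steady the spin on C1, and that this should bring the barrier slightly under that of plain benzene. Polar effects should be small, and the benzylic carbon bearing the nitrogen should have only a minor effect. The large substrate might also add some attraction at the transition state, and that would trim the barrier a little further. The forecaster concluded that the transition state would be early, with the forming bond still long.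

Now for what the computer made of it. OrbMol v2 (a neural network potential) produced both energies and geometries. Energies are gas-phase electronic energy, measured from the separated molecules.

The climb for this step comes out as a barrier of 7.7 kcal/mol. The blind guess of 7.5 kcal/mol for the barrier lies 0.2 kcal/mol under the calculated value. Across the whole step the computation returns a reaction energy of -18.9 kcal/mol between the isolated, relaxed molecules of both sides. The path started from a single initial conformer.

For the geometry, I read the drawing again. C7-C3 is the new bond, and in the product C7 is joined to both C1 and C8 by single bonds, with the methyl group on C7. Around the attacked carbon, the ring of the substrate shows C7-C8 at 1.39 Å at the reactant end of the path and C1-C7 at 1.38 Å in the path's first minimum. The opposite picture has C7-C8 at 1.51 Å at the path's end and C1-C7 at 1.48 Å at the path's end, and there the methyl group is held with C7-C3 of length 1.54 Å at the path's product end. The picture between the two has C7-C8 measuring 1.42 Å in the transition structure and C1-C7 at 1.40 Å at the saddle. The bond being made shows C7-C3 at 2.19 Å in the transition state. The guess of 2.30 Å for C7-C3 is 0.11 Å longer than the calculated value. The potential was trained to match ωB97M-V with def2-TZVPD. To agree with DFT on steps of this kind, the energy of the separated reactants was raised by four tenths of a kcal/mol.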